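In the structures as drawn, `COC(=O)C[N+:2](=[CH2:3])[CH-:5]/[CH:6]=[C:7](/C)[CH3:9]>>COC(=O)C[N:2]([CH3:3])/[CH:5]=[CH:6]\[C:7](C)=[CH2:9]`, the reacting atoms are the methylene carbon C3, the methyl carbon C9 and the hydrogen H9 that passes between them. C3 is doubly bonded to the positively charged N2. N2 also bears a methylene group carrying the ester group, and it is bonded to the negatively charged C5. From C5 the chain runs to C6, which is doubly bonded to C7. C7 carries a methyl group as well as C9, the carbon that holds H9. Between the carbon that gives up H9 and the carbon that receives it lie C7, C6, C5 and N2. The drawing asks for H9-C9 to break and for H9-C3 to form. In the product, N2-C3 drops to a single bond, and so does C7-C6, while C6-C5 and C9-C7 each rise to a double bond. The two formal charges of the reactant are absent from the product, and C3 is now a methyl group on N2.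

As drawn, from left to right, this step is a [1,6] shift of hydrogen from a methyl group, cis to the dipole on the far carbon of the vinyl group, to the methylene end of a vinyl azomethine ylide, giving an N-methyl-1-aminodiene.

How high is the climb over this saddle point? To which kind of energy does a quoted height belong, and from which starting point is it counted?

For the discussion of this case, the level is ωB97M-V/def2-TZVP//B3LYP-D3(BJ)/def2-SVP in the gas phase, the energies are given in electronic energy and a barrier is counted from the reactant at its lowest located minimum, unless something else is named. The calculation assigns the step a barrier of 5.3 kcal/mol above the reactant at its lowest located minimum, in electronic energy at ωB97M-V/def2-TZVP//B3LYP-D3(BJ)/def2-SVP in the gas phase. That value is the base from which the other kinds of energy can be taken in turn.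

The next rung of the ladder carries a barrier of 3.7 kcal/mol above the reactant at its lowest located minimum, in electronic energy with zero-point energy at ωB97M-V/def2-TZVP//B3LYP-D3(BJ)/def2-SVP in the gas phase. One rung on, the same saddle point stands at a barrier of 2.7 kcal/mol above the reactant at its lowest located minimum, in enthalpy at ωB97M-V/def2-TZVP//B3LYP-D3(BJ)/def2-SVP in the gas phase. The free energy then enters with a barrier of 6.5 kcal/mol above the reactant at its lowest located minimum, in free energy (harmonic, 1 atm) at ωB97M-V/def2-TZVP//B3LYP-D3(BJ)/def2-SVP in the gas phase. A separate treatment of the low modes brings a barrier of 5.3 kcal/mol above the reactant at its lowest located minimum, in free energy (low modes after Grimme, 1 atm) at ωB97M-V/def2-TZVP//B3LYP-D3(BJ)/def2-SVP in the gas phase.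

A standard state fixes the reference concentration at which each dissolved species is counted, so that a free energy refers to a stated amount of substance per volume. Under that reference, the harmonic treatment has a barrier of 6.5 kcal/mol above the reactant at its lowest located minimum, in free energy (harmonic, 1 M) at ωB97M-V/def2-TZVP//B3LYP-D3(BJ)/def2-SVP in the gas phase. The treatment with adjusted low modes has a barrier of 5.3 kcal/mol above the reactant at its lowest located minimum, in free energy (low modes after Grimme, 1 M) at ωB97M-V/def2-TZVP//B3LYP-D3(BJ)/def2-SVP in the gas phase.

The starting point of the count remains to be examined. Each height quoted so far belongs to the reactant at its lowest located minimum. The path itself, however, begins from a minimum of its own at the reactant end. Counted from that point, the saddle point has a barrier of 6.1 kcal/mol above the minimum at the reactant end of the path, in electronic energy at ωB97M-V/def2-TZVP//B3LYP-D3(BJ)/def2-SVP in the gas phase.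

The step has a reaction energy of -29.0 kcal/mol between the minima at the two ends of the path, in electronic energy at ωB97M-V/def2-TZVP//B3LYP-D3(BJ)/def2-SVP in the gas phase. The path also carries a reaction energy of -24.7 kcal/mol between the minima at the two ends of the path, in electronic energy at B3LYP-D3(BJ)/def2-SVP in the gas phase.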